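In `C[C:6]1=[C:10](C#N)[C@H:4]2[CH2:8][CH2:9][C@@H:5]1[C:11](Cl)=[CH:3]2>>C[c:6]1[cH:5][c:11](Cl)[cH:3][cH:4][c:10]1C#N.[CH2:9]=[CH2:8]`, C4 and C5 each carry one hydrogen, and the substituents stand on their neighbours: the cyano group on C10 beside C4, the methyl group on C6 and the chlorine on C11, both beside C5. C8 and C9 are methylene carbons. The step drawn here, read from left to right, is a retro-Diels-Alder loss of an alkene from a bicyclooctadiene to an arene.

What is the molecule on the left? It is a bicyclic diene with C4 and C5 as its bridgeheads. Three two-carbon bridges join them: C10 and C6, linked by a double bond; C3 and C11, linked by a double bond; and the saturated pair C8 and C9.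

What stands on the right? There are two molecules. One is a benzonitrile whose benzene ring is made of the six carbons C3, C4, C5, C6, C10 and C11, with the methyl group ortho and the chlorine para to the cyano group. The other is ethene, made of C8 and C9.

Which bonds are gone, and which are new? Two bonds break, C4-C8 and C5-C9. No bond forms between atoms that were apart on the left. C8-C9 rises to a double bond. C4-C3, C4-C10, C5-C6 and C5-C11 each gain double-bond character. C3-C11 and C6-C10, double on the left, stand in the benzene ring on the right.

The energies are electronic, in the gas phase; by reaction energy is meant the difference between the separate, relaxed molecules of the two sides; the geometries come from B3LYP-D3(BJ)/def2-SVP and stay the same at both levels. From M06-2X/def2-TZVP to ωB97M-V/def2-TZVP this step's reaction energy goes from 2.8 kcal/mol to 6.0 kcal/mol: a shift of +3.2 kcal/mol. For this class (174 counted steps), the shift has a median of +3.3 kcal/mol, eight of ten from +2.9 kcal/mol to +3.8 kcal/mol; this step, one of those counted, lies inside that span. As to a further step of the class, add 3.3 kcal/mol to the value at M06-2X/def2-TZVP, and the result estimates that step's reaction energy at ωB97M-V/def2-TZVP, with a margin of 0.5 kcal/mol (how far that span reaches from its median); the margin is on the shift between the two levels alone, not on how accurate either level is. This step by the rule: 2.8 kcal/mol plus 3.3 kcal/mol comes to 6.1 kcal/mol; at ωB97M-V/def2-TZVP the calculation gives 6.0 kcal/mol; the difference, 0.1 kcal/mol, is inside the margin; without the median shift the two values lie 3.2 kcal/mol apart.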